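Both members share one diene, `C/[CH:3]=[CH:4]/[CH:8]=[CH:9]/Cl`, which carries a methyl group on C3 and a chlorine on C9. The partner is an aldehyde: `c1coc([CH:1]=[O:7])n1` in the oxazol-2-yl member and `CC(=O)OC[CH:1]=[O:7]` in the acetoxymethyl member. The oxazol-2-yl reaction is drawn as `C/[CH:3]=[CH:4]/[CH:8]=[CH:9]/Cl.c1coc([CH:1]=[O:7])n1>>C[C@H:3]1[CH:4]=[CH:8][C@@H:9](Cl)[O:7][C@@H:1]1c1ncco1`. Two bonds form, C3-C1 and C9-O7, and the reacting atoms make a ring of six atoms at the transition state, exo in both members. C1-O7 drops to a single bond, C3-C4 and C8-C9 drop to single bonds, and C4-C8 rises to a double bond.

The one change is the group on C1, itself a reacting atom. The oxazol-2-yl ring is bonded to C1 through the ring carbon that stands between its nitrogen and its oxygen. The acetoxymethyl group reaches C1 through a methylene carbon that bears the ester oxygen.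

The forecaster reasoned that the addition should be favoured as C1 becomes more electrophilic. It expected the acetoxymethyl group to withdraw electron density through its saturated bonds alone. The oxazol-2-yl ring should withdraw strongly by induction and by conjugation. It should also lower the acceptor orbital of the carbonyl. The forecaster judged that conjugation would stabilize the free aldehyde somewhat, but that the activation of the carbonyl should still dominate. The forecaster concluded that the oxazol-2-yl member would have the lower barrier, and it guessed a size for the gap.

The level is ωB97M-V/def2-TZVP//B3LYP-D3(BJ)/def2-SVP in the gas phase, the energies are given in electronic energy and a barrier is counted from the separated molecules, unless something else is named. The blind forecast that the oxazol-2-yl member would have the lower barrier holds: the barrier in electronic energy above the separated molecules at ωB97M-V/def2-TZVP//B3LYP-D3(BJ)/def2-SVP in the gas phase for the oxazol-2-yl member, 22.9 kcal/mol, is lower than that for the acetoxymethyl member, 24.1 kcal/mol. As to the size of the separation, the blind forecast of 2.0 kcal/mol for the gap by which the oxazol-2-yl member would lie below the other, both barriers taken in electronic energy above the separated molecules at ωB97M-V/def2-TZVP//B3LYP-D3(BJ)/def2-SVP in the gas phase, came out 0.8 kcal/mol too large, which counts as a hit. In the calculation, the barrier in electronic energy above the separated molecules at ωB97M-V/def2-TZVP//B3LYP-D3(BJ)/def2-SVP in the gas phase of the acetoxymethyl member lies 1.2 kcal/mol above that of the oxazol-2-yl member.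

The group stands on C1. The bond to look at next is C3-C1, which forms at that atom. C3-C1 at the transition state of the oxazol-2-yl member, 2.12 Å, is longer than that bond at the transition state of the acetoxymethyl member, 2.02 Å. By bond order is meant the Wiberg bond order in the IAO basis, at B3LYP-D3(BJ)/def2-SVP. On that scale, the share of its change in bond order that C3-C1 has made at the transition state of the oxazol-2-yl member, 44%, is smaller than that at the transition state of the acetoxymethyl member, 51%.

The other forming bond is C9-O7, between the carbonyl oxygen and the chlorine-bearing carbon. C9-O7 at the transition state of the oxazol-2-yl member, 1.92 Å, is shorter than that bond at the transition state of the acetoxymethyl member, 2.03 Å, and the share of its change in bond order that C9-O7 has made at the transition state of the acetoxymethyl member, 33%, is smaller than that at the transition state of the oxazol-2-yl member, 39%. Within one member the two bonds can also be set against each other: at the transition state of the acetoxymethyl member, C9-O7 is less advanced than C3-C1. Along the path, the transition state is central in both members.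

The step ends in a six-membered ring, `C[C@H]1C=C[C@@H](Cl)O[C@@H]1c1ncco1` for the oxazol-2-yl member and `CC(=O)OC[C@H]1O[C@H](Cl)C=C[C@@H]1C` for the acetoxymethyl member. For the step as a whole, the reaction energy in electronic energy between the separate, relaxed molecules of the two sides at ωB97M-V/def2-TZVP//B3LYP-D3(BJ)/def2-SVP in the gas phase for the oxazol-2-yl member, -31.8 kcal/mol, and that for the acetoxymethyl member, -32.0 kcal/mol, are about the same. A second comparison comes from the method used for the geometries, where the barrier in electronic energy above the separated molecules at B3LYP-D3(BJ)/def2-SVP in the gas phase for the oxazol-2-yl member, 18.1 kcal/mol, and that for the acetoxymethyl member, 17.2 kcal/mol, are about the same.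

Does the C3-C1 distance at the transition state go along with the barrier here?

In this pair the lower barrier in electronic energy above the separated molecules at ωB97M-V/def2-TZVP//B3LYP-D3(BJ)/def2-SVP in the gas phase goes with the longer C3-C1 distance at the transition state.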